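The reactant `C[C@H:8]1[O:1][C@H:7]2CC[C@H:3]21` is a four-membered ring holding the oxygen O1, fused to a four-membered carbon ring through the bond C7-C3. O1 is bonded to C7 and to C8. C8 bears a methyl group and one hydrogen, and its remaining ring bond goes to C3. C7 bears one hydrogen as well. Two channels are on hand for this reactant.

In channel 2, written `C[C@H:8]1[O:1][C@H:7]2CC[C@H:3]21>>C[CH:8]=[O:1].C1C[CH:7]=[CH:3]1`, C8-C3 breaks and O1-C7 breaks. The drawn products are an aldehyde, in which C8-O1 rises to a double bond, and a four-membered carbon ring, in which C7-C3 rises to a double bond. The reacting atoms form a ring of four atoms at the transition state. In channel 1, written `C[C@@H:8]1[C@@H]2CC[C@@H:7]2[O:1]1>>C[C-:8]1[C@@H]2CC[C:7]2=[O+:1]1.[H][H]`, the hydrogen H8 sits on C8 and the hydrogen H7 sits on C7. C8-H8 breaks, C7-H7 breaks, and H8-H7 forms. Both rings of the reactant are kept in the drawn product, which carries a formal negative charge on C8 and a formal positive charge on O1. Here the reacting atoms form a ring of five atoms.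

From the structures alone, the forecaster reasoned that channel 1 would have to give up two strong bonds to hydrogen at once. It reasoned that the electrons left behind would end as opposite charges instead of a shared double bond, and that the methyl group would help neither charge usefully. The forecaster expected that such a transition state would lie very high in the gas phase. For channel 2 the forecaster pictured a retro-cycloaddition of the oxygen ring, which should be helped by the forming carbonyl bond. It thought that the methyl group would support positive character on C8, and, probably mistakenly, that the oxygen lone pairs would assist the weakening of O1-C7; the cleavage that they can directly assist is that of C8-C3. The forecaster expected that channel 2 would have the lower barrier by a wide gap.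

A word on definitions: by bond order is meant the Wiberg bond order in the IAO basis, by charge the IAO charge, at B3LYP-D3(BJ)/def2-SVP on the data set's geometries. For channel 2 the calculation gives the following shares: C8-C3 stands at 50% of its change in bond order at the transition state of channel 2, and O1-C7 stands at 68% of its change in bond order. The charges that the calculation assigns there are -0.23 e on C3, 0.12 e on C7 and -0.61 e on O1. The carbon with the methyl group carries 0.25 e on C8. On its position, the transition state of channel 2 is central.

For channel 1 the calculation finds that C8-H8 stands at 74% of its change in bond order at the transition state of channel 1, while C7-H7 stands at 63% of its change in bond order and H8-H7 stands at 61% of its change in bond order. On two of these bonds, at the transition state of channel 1, C7-H7 and H8-H7 are about equally far along. The charges come out as 0.22 e on C8 at the transition state of channel 1 and -0.10 e on H8. On its position, the transition state of channel 1 is late.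

The energies need their convention: barriers are counted from the reactant as the data set optimised it; unless something else is named they are given in electronic energy, in the gas phase, at ωB97X-D3/def2-TZVP. The energies at ωB97X-D3/def2-TZVP are those of the data set of Grambow, Pattanaik and Green; the set checked for each saddle point that the motion of the imaginary mode fits the bonds that change and reports no path followed down from any of them; bond orders, charges and any energy named at B3LYP-D3(BJ)/def2-SVP are ours, on the data set's geometries. On which barrier the calculation places beneath the other: the blind forecast that channel 2 would have the lower barrier holds: the barrier in electronic energy at ωB97X-D3/def2-TZVP in the gas phase (above the reactant as the data set optimised it) on channel 2, 65.1 kcal/mol, is lower than that on channel 1, 95.8 kcal/mol. By the calculation, the barrier in electronic energy at ωB97X-D3/def2-TZVP in the gas phase (above the reactant as the data set optimised it) of channel 2 lies 30.7 kcal/mol below that of channel 1. Within these limits, channel 2 is favoured over channel 1, of the channels that the data set holds from this reactant. On the size of the gap: the blind forecast of 45.0 kcal/mol for the gap by which channel 2 would lie below the other, both barriers taken in electronic energy at ωB97X-D3/def2-TZVP in the gas phase (above the reactant as the data set optimised it), came out 14.3 kcal/mol too large. For the two product sides the calculation finds that the reaction energy in electronic energy at ωB97X-D3/def2-TZVP in the gas phase (between the two sides as the data set optimised them) on channel 2, 8.5 kcal/mol, is lower than that on channel 1, 86.3 kcal/mol.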